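`COC(OC)[CH2:7][N+:5]#[C-:2]`

The methylene carbon C7 stands between two neighbours. On one side lies N5, the nitrogen of an isocyano group; on the other lies an acetal carbon that carries two methoxy groups and one hydrogen. Beyond N5 in the chain sits C2, the terminal carbon of the isocyano group, bonded to no other atom. N5 bears a formal positive charge and C2 a formal negative one.

What does the reaction do to this chain? As drawn, it reads `COC(OC)[CH2:7][N+:5]#[C-:2]>>COC(OC)[CH2:7][C:2]#[N:5]`.

Which bonds have to change? Going through the two ends atom by atom, C7 is attached to N5 on the left and to C2 on the right. So C7-C2 forms and C7-N5 breaks: one bond is made and one is lost in a single step.

What stays as it was? The carbon and the nitrogen of the group are joined by a triple bond on both sides of the arrow, but they exchange places in the chain. C2, terminal on the left, is bonded to C7 on the right, and N5 is now the terminal atom. The drawn product is a nitrile, and its structure carries no formal charges. The acetal carbon, its hydrogen and both methoxy groups appear unchanged at the two ends, and C7 keeps its two hydrogens. No atom enters or leaves, so the two structures are isomers.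

How high is the pass between these two ends?

Energies are electronic, at B3LYP-D3(BJ)/def2-SVP; the barrier is counted from the minimum at the reactant end of the path; each number in a solvent rests on single points at the gas-phase geometries and is set against the gas phase; 0.5 kcal/mol or less counts as about the same. The calculation finds a barrier of 44.0 kcal/mol in the gas phase.

For acetonitrile, the conductor-like model raises the barrier by 1.1 kcal/mol; SMD raises it by 0.4 kcal/mol: the second counts as about the same as in the gas phase. For toluene, the conductor-like model raises the barrier by 0.6 kcal/mol; SMD raises it by 0.1 kcal/mol: the second counts as about the same as in the gas phase. Acetonitrile and toluene leave the barrier about where the other does, 0.5 kcal/mol apart, both in the conductor-like model.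

Both methoxy groups stay on the acetal carbon at each end of the path. Charges are IAO charges. As drawn, C2 is the terminal carbon of the isocyano group, N5 is its nitrogen and C7 is the methylene carbon bonded to N5; C7-C2 forms and C7-N5 breaks. At the transition state the labelled atoms bear about as much charge, signs aside, as at the reactant end of the path. In every 100 steps computed alike whose labelled atoms bear about as much charge, signs aside, at the transition state, acetonitrile in the conductor-like model lowers the barrier in 51, raises it in 16 and leaves it about the same in 33: this step belongs to the 16 with the higher barrier; in SMD acetonitrile leaves this step's barrier about the same.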